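`Fc1ccc([NH2+:9][BH3-:1])cc1.C[N:7]=[CH2:6]>>Fc1ccc([NH:9][BH2:1])cc1.C[NH:7][CH3:6]`

`CC(C)(C)[NH2+:9][BH3-:1].C[N:7]=[CH2:6]>>CC(C)(C)[NH:9][BH2:1].C[NH:7][CH3:6]`

Read from left to right, both reactions drawn here are of one class: each is a transfer of two hydrogens from an amine borane to an imine.

The imine is common to both reactions: a methyl group on N7 and a methylene end at C6, joined by a double bond. Also common is the reacting core of the amine borane, in which N9 carries the formal positive charge and H9, while B1 carries the formal negative charge, H1 and two further hydrogens. In both reactions, H9 passes from N9 to N7, with H9-N9 breaking and H9-N7 forming; H1 passes from B1 to C6, with B1-H1 breaking and H1-C6 forming. C6-N7 drops to a single bond.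

The one group that is changed stands directly on N9, an atom that gives up its bond to H9. In the 4-fluorophenyl member, it is a benzene ring bonded to N9 through one ring carbon, with fluorine on the ring carbon opposite. In the tert-butyl member, it is a quaternary carbon bonded to N9 and bearing three methyl groups. No bond within either group forms or breaks. Each reaction gives dimethylamine, in which N7 bears the former H9 and two methyl groups, one of them built from C6 and H1. The second product is an aminoborane without formal charges, in which N9 keeps its group and one hydrogen, and B1 keeps two hydrogens.

Which barrier is the lower is said only for gaps over 1.0 kcal/mol; both levels use one set of geometries, optimised at B3LYP-D3(BJ)/def2-SVP; electronic energy and the gas phase apply to every barrier here; the two barriers have the same kind of zero: the separated molecules.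

The 4-fluorophenyl member comes to a barrier of 9.0 kcal/mol at M06-2X/def2-TZVP, the tert-butyl member to one of 10.7 kcal/mol, a gap of 1.7 kcal/mol with the 4-fluorophenyl member as the lower.

At ωB97M-V/def2-TZVP one finds a barrier of 9.5 kcal/mol for the 4-fluorophenyl member and of 12.5 kcal/mol for the tert-butyl member; the gap is 3.0 kcal/mol, and the lower barrier is the 4-fluorophenyl member's.

Between M06-2X/def2-TZVP and ωB97M-V/def2-TZVP the two barriers move by +0.5 kcal/mol (the 4-fluorophenyl member) and +1.8 kcal/mol (the tert-butyl member); the gap between the two, counted as the tert-butyl member's barrier less the 4-fluorophenyl member's, changes from +1.7 kcal/mol to +3.0 kcal/mol, by 1.3 kcal/mol.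

Taking the counted pairs of the class together, 148 pairs of 122 reactions, by size, the median move is 1.8 kcal/mol for a barrier and 0.3 kcal/mol for a gap, and eight gaps of ten move by 0.6 kcal/mol or less; the order that is called at M06-2X/def2-TZVP, in 90 pairs, stands at ωB97M-V/def2-TZVP in 80, is turned round in none and is too close to call in 10; this pair is one of those counted.

Turning to a further pair of the class, the gap at M06-2X/def2-TZVP carries over to ωB97M-V/def2-TZVP as it is, within 0.6 kcal/mol in eight cases of ten; a barrier by itself moves by 1.8 kcal/mol in the median, at least twice as far as a gap (0.3 kcal/mol); these numbers leave aside how near either level comes to the truth.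

Worked on this pair: a move of 1.3 kcal/mol, beyond the allowance of 0.6 kcal/mol; the order of the two holds, with the 4-fluorophenyl member the lower at M06-2X/def2-TZVP as at ωB97M-V/def2-TZVP.

How often such an estimate holds was counted on some computed cases of the class; for further cases it may hold less often.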